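The ring of atoms in which the bonds change, at the saddle point of `C[NH:1][C@H:7](N)[CH2:3][CH:4]=O>>N[CH:7]=[CH2:3].C[NH:1][CH:4]=O`, has four members: N1, C7, C3 and C4. A class here gathers steps in which the same bonds change; in this step a carbon-nitrogen bond forms, a carbon-carbon bond breaks, a carbon-nitrogen bond breaks and a carbon-carbon single bond becomes a double bond; its fellow members are steps that start from one molecule, from two public data sets, recomputed here. The class takes in which changing bonds share an atom and leaves out all else in a structure; in size the members go up to 10 non-hydrogen atoms. The reactant is a single open chain of three carbons. C4 is an aldehyde carbon, with its oxygen and one hydrogen, and its remaining bond runs to the methylene carbon C3. C3 is joined in turn to C7, a stereocentre that bears one hydrogen and two nitrogens: a primary amino group and N1, which carries a methyl group and one hydrogen. N1 and C4 are linked through C7 and C3 and share no bond in the reactant. In the step, N1-C4 forms between the methylamino nitrogen and the aldehyde carbon. C3-C4 breaks and severs the carbon chain, and C7-N1 breaks and parts N1 from the stereocentre. C7-C3 rises to a double bond. Two molecules result. One is vinylamine, in which the new double bond joins C7, now bearing the amino group and one hydrogen, to C3, now a methylene end. The other is a formamide with a methyl group on nitrogen, in which C4 bears N1 in place of C3, and N1 bears C4 in place of C7. In this class one molecule passes through the saddle point; level, geometries and harmonic frequencies: B3LYP-D3(BJ)/def2-SVP; an ideal gas, 298.15 K, 1 atm; barriers count from the minimum at the reactant end of the path. A free energy of activation holds more than the electronic barrier: the changes in zero-point energy and thermal enthalpy, and the entropy change times minus the temperature. A correction of -0.5 kcal/mol leads from this step's barrier of 41.8 kcal/mol in electronic energy to 41.3 kcal/mol in free energy. Among 387 steps of this class the correction runs from -3.4 kcal/mol to -0.8 kcal/mol in four cases of five, with -1.9 kcal/mol as its median; the step told here lies over that range. With 1.9 kcal/mol taken off, the electronic barrier met the barrier in free energy within 1.5 kcal/mol in at least four of five counted steps; the same serves for a further step of the class. For this step the median correction gives 39.9 kcal/mol, the computed barrier 41.3 kcal/mol: a gap of 1.4 kcal/mol, inside the margin; the margin is the longer of that range's two sides from the median, so a step beyond the end nearer the median can still lie inside it.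

How often such an estimate holds was counted on some computed cases of the class; for further cases it may hold less often.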